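In `F[C:5][F:8].COC(=O)OC(C)(C)[C:1]#[CH:6]>>COC(=O)OC(C)(C)[C:1]1=[CH:6][C@@:5]1(F)[F:8]` the bonds to be made are C5-C6 and C5-C1.

The step drawn here, read from left to right, is an addition of a singlet carbene to an alkyne (a cyclopropene forms).

Which bond has to be broken? As drawn, none: both new bonds are made at C5, and C6-C1 drops from a triple bond to a double bond.

What brings C5 to the step? The carbene `F[C:5][F:8]` does: a single carbon, C5, with two fluorine atoms on it, one of them F8, and no further substituent.

What is the other molecule? It is `[CH:6]#[C:1]C(C)(C)OC(=O)OC`, an alkyne at the end of its chain. C6 is the terminal carbon and carries one hydrogen. C1 carries a carbon with two methyl groups, and that carbon is joined through oxygen to a methyl carbonate group.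

What is new in the product `COC(=O)OC(C)(C)[C:1]1=[CH:6][C:5]1(F)[F:8]`? A three-membered ring of C1, C6 and C5, with the double bond between C1 and C6. C5 now bears two ring bonds and its two fluorine atoms, C6 its hydrogen, and C1 the side chain with the carbonate.

In this class two molecules meet at the saddle point; level, geometries and harmonic frequencies: B3LYP-D3(BJ)/def2-SVP, gas phase; both barriers count from the separated molecules. Vibrations keep half a quantum each even at absolute zero: the zero-point energy; its change on the way to the saddle point goes into the barrier. In electronic energy the barrier is 3.6 kcal/mol, with zero-point energy 4.3 kcal/mol: this step's correction comes to +0.7 kcal/mol. 94 steps of the class are counted: their median correction is +0.8 kcal/mol, and four of five run from +0.6 kcal/mol to +0.9 kcal/mol; this step's correction lies inside that range. With only the electronic barrier of a further step in hand: add 0.8 kcal/mol, keep 0.2 kcal/mol as margin; at least four of five counted steps lay inside. This step's own sum, 4.4 kcal/mol, misses the computed 4.3 kcal/mol by 0.1 kcal/mol: inside the margin. With the geometries unchanged, a better level, ωB97M-V/def2-TZVP, gives this step an electronic barrier of 11.3 kcal/mol.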